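A: Begin with what the forecaster could see. It had the two drawn sides of the step, `C=[C:4](O/[CH:7]=[CH:1]\[OH:8])[C:6](C)=O>>C[CH:6]=O.C=[C:4]1O[CH:7]1[CH:1]=[O:8]`, the list of bonds that change, the level and the medium. It saw no geometry, no energy and no frequency.

B: Then read the drawing to me, atom by atom.

A: The reactant `C=[C:4](O/[CH:7]=[CH:1]\[OH:8])[C:6](C)=O` carries an enol hydroxyl group on C1 and an acetyl group on C4. H8 leaves O8, and a new bond C6-H8 forms. The bond C4-C6 breaks, and the acetyl carbon with its new hydrogen departs as `CC=O`. C4 and C7 are both bonded to one oxygen atom in the reactant. C4-C7 closes. The other product, `C=[C:4]1O[CH:7]1[CH:1]=[O:8]`, holds a three-membered ring. C1-O8 rises to a double bond, and C7-C1 drops to a single bond.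

B: Two bonds form, two break. How did the forecaster get from there to a height?

A: The forecaster reasoned that cutting a carbon-carbon bond next to a carbonyl group should be costly. It thought that moving a hydrogen onto carbon would add to the cost. The forecaster argued that closing a small ring with an exocyclic double bond should add more still. From four bonds rearranging in the same step it expected a high barrier.

B: And the place of the saddle point on the path?

A: The forecaster judged that the product side should lie above the reactant side. It reasoned that such a step should have a late transition state. In the forecaster's view C4-C6 would already be stretched beyond a normal single bond, and it expected O8-H8 to be elongated too.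

B: Now the calculation. Start with geometry; what does the carbon-carbon bond that breaks look like?

A: The optimised reactant has a C4-C6 distance of 1.51 Å at the reactant end of the path, and the saddle point shows a C4-C6 distance of 2.00 Å at the transition state. On that distance, the forecast of 2.15 Å for C4-C6 is 0.15 Å longer than the calculated value and counts as a hit.

B: And the hydroxyl bond?

A: It begins with an O8-H8 distance of 0.97 Å at the reactant end of the path and reaches an O8-H8 distance of 1.15 Å at the transition state. The forecast of 1.30 Å for O8-H8 is 0.15 Å longer than the calculated value and counts as a hit.

B: I want the two forming bonds as well, for the picture.

A: The computed structure has a C6-H8 distance of 1.45 Å and a C4-C7 distance of 1.60 Å. The reacting atoms form a ring of six atoms there.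

B: Which motion carries the system over the top?

A: The saddle point has a single imaginary frequency of 1295i cm-1. Within that mode, of the stretching of the four forming and breaking bonds in the imaginary mode, C6-H8 makes up 54%, and of the stretching of the four forming and breaking bonds in the imaginary mode, O8-H8 makes up 43%.

B: Distances say where the atoms are. How far has each bond come?

A: A convention is needed: by bond order is meant the Wiberg bond order in the IAO basis, by charge the IAO charge, at B3LYP-D3(BJ)/def2-SVP. For the ring closure, C4-C7 has made 72% of its change in bond order at the transition state, and for the cleavage, C4-C6 has made 59% of its change in bond order. For the hydrogen, O8-H8 has made 40% of its change in bond order, and C6-H8 has made 37% of its change in bond order.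

B: Does the calculation rank the ring closure against the hydrogen transfer?

A: It does: at the transition state, C4-C7 is further along than O8-H8, and along the path C4-C7 changes before C6-H8.

B: And over all four bonds?

A: Across them, the four forming and breaking bonds have made 52% of their change in bond order on average at the transition state. As to where the saddle point sits, the blind forecast that the transition state would be late does not hold: this is a central transition state.

B: Is there any break in the path itself?

A: In the calculation the path has a single stage.

B: That leaves the energies. State the convention.

A: For what comes now, unless something else is named, an energy here is an electronic energy at ωB97M-V/def2-TZVP on geometries from B3LYP-D3(BJ)/def2-SVP in the gas phase, and a barrier is counted from the minimum at the reactant end of the path.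

B: What separates the two ends?

A: The step comes with a 26.1 kcal/mol reaction energy in electronic energy between the minima at the two ends of the path at ωB97M-V/def2-TZVP//B3LYP-D3(BJ)/def2-SVP in the gas phase.

B: And the climb?

A: The calculation finds a barrier in electronic energy above the minimum at the reactant end of the path at ωB97M-V/def2-TZVP//B3LYP-D3(BJ)/def2-SVP in the gas phase that comes to 93.2 kcal/mol. Against it, the blind forecast of 52.0 kcal/mol for the barrier in electronic energy above the minimum at the reactant end of the path at ωB97M-V/def2-TZVP//B3LYP-D3(BJ)/def2-SVP in the gas phase lies 41.2 kcal/mol under the calculated value.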